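Here is what we have on the board today: `CC(C)C[C:3](=[CH2:7])[CH2:1][S@@+:2](C)[CH2-:5]>>CC(C)C[C:3]([CH2:7][CH2:5][S:2]C)=[CH2:1]`. Let us read the left-hand side atom by atom. S2 carries a formal positive charge and three carbons: a methyl group, C1 and C5. C5 is a methylene carbon with a formal negative charge, and it sits directly on that sulfur. C1 is a methylene carbon that links S2 to C3. C3 carries the isobutyl group and a double bond to C7, the terminal methylene. Now the right-hand side. C7-C5 is a new bond and C1-S2 is lost. C3-C1 rises to a double bond and C7-C3 drops to a single bond, and the sulfur ends up neutral, with its methyl group and C5. At the transition state the reacting atoms form a ring of five atoms: C1, S2, C5, C7 and C3. The step drawn here, read from left to right, is a [2,3]-sigmatropic rearrangement of an allylic sulfonium or ammonium ylide.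

How high is the climb to that saddle point? From which point do we count it, and what happens to the number when we change the level? We begin by fixing our terms: barriers are counted from the reactant at its lowest located minimum; unless something else is named they are given in electronic energy, in the gas phase, at ωB97M-V/def2-TZVP//B3LYP-D3(BJ)/def2-SVP. On that count the calculation gives a barrier of 6.9 kcal/mol in electronic energy above the reactant at its lowest located minimum at ωB97M-V/def2-TZVP//B3LYP-D3(BJ)/def2-SVP in the gas phase.

Where does the count begin? The path has a minimum of its own at the reactant end, and we can take that as the zero. Counted from there, the same saddle point has a barrier of 7.4 kcal/mol in electronic energy above the minimum at the reactant end of the path at ωB97M-V/def2-TZVP//B3LYP-D3(BJ)/def2-SVP in the gas phase.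

Now we hold the structures still and vary the level. What does each level make of this one saddle point? In the calculation, keeping the structures of the saddle point and of the minima on both sides as B3LYP-D3(BJ)/def2-SVP gave them, the barrier in electronic energy above the reactant at its lowest located minimum in the gas phase is 2.0 kcal/mol at B3LYP-D3(BJ)/def2-SVP, 2.5 kcal/mol at B3LYP/6-31G(d), 2.9 kcal/mol at B3LYP-D3(BJ)/6-31G(d), 7.2 kcal/mol at ωB97X-D/def2-TZVP and 6.9 kcal/mol at ωB97M-V/def2-TZVP. How does each compare with the level of the geometry itself? We take them one at a time. In electronic energy in the gas phase, the change from B3LYP-D3(BJ)/def2-SVP to B3LYP/6-31G(d)//B3LYP-D3(BJ)/def2-SVP moves the barrier, counted from the reactant at its lowest located minimum, by 0.5 kcal/mol, which counts as about the same. Next along the row, in electronic energy in the gas phase, the change from B3LYP-D3(BJ)/def2-SVP to B3LYP-D3(BJ)/6-31G(d)//B3LYP-D3(BJ)/def2-SVP moves the barrier, counted from the reactant at its lowest located minimum, by 0.9 kcal/mol, which counts as about the same. Then, in electronic energy in the gas phase, the change from B3LYP-D3(BJ)/def2-SVP to ωB97X-D/def2-TZVP//B3LYP-D3(BJ)/def2-SVP raises the barrier, counted from the reactant at its lowest located minimum, by 5.2 kcal/mol.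

Where does the step lead? The step has a -55.5 kcal/mol reaction energy in electronic energy between the minima at the two ends of the path at B3LYP-D3(BJ)/def2-SVP in the gas phase. The path also shows a -52.9 kcal/mol reaction energy in electronic energy between the minima at the two ends of the path at ωB97M-V/def2-TZVP//B3LYP-D3(BJ)/def2-SVP in the gas phase.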